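Question: what does the computed free-energy barrier for the rearrangement of `[H]/N=[CH:6]\[N:3](N)[C:5](O)=[C:1]=C` to `[H]/N=C\C(=C)/C(O)=N/N` mean as a rate constant and as a half-life?

One bond has to be made, C1-C6, and one has to be broken, C6-N3. In the reactant `[H]/N=[CH:6]\[N:3](N)[C:5](O)=[C:1]=C` the carbon C6 is attached to N3, and N3 is attached to C5, which is doubly bonded to C1. In the product `[H]/N=[CH:6]\[C:1](=C)/[C:5](O)=[N:3]/N` C6 is attached to C1. In the drawn structures C5-N3 rises to a double bond and C5-C1 drops to a single bond. At the transition state the reacting atoms C1, C5, N3 and C6 form a ring of four atoms. How high is the barrier to this shift, and how long does a molecule wait before going over the barrier?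

On the convention for energies, barriers are counted from the minimum at the reactant end of the path; unless something else is named they are given in free energy (low modes after Grimme, 1 M), in the gas phase, at ωB97M-V/def2-TZVP//B3LYP-D3(BJ)/def2-SVP. For this step the calculation finds a 39.1 kcal/mol barrier in free energy (low modes after Grimme, 1 M) above the minimum at the reactant end of the path at ωB97M-V/def2-TZVP//B3LYP-D3(BJ)/def2-SVP in the gas phase.

A rate constant here is what transition state theory gives for such a barrier at one temperature, for the gas phase. A half-life is the time after which half of the starting molecules are left at that rate constant. The theory turns the barrier into an Eyring rate constant of 1.1 x 10^-9 s-1 at 393 K (120 °C), from the free energy (low modes after Grimme, 1 M) barrier carried to that temperature. This rate constant yields a half-life of 19.9 y at 393 K (120 °C), from the free energy (low modes after Grimme, 1 M) barrier carried to that temperature. Such a time is counted in years, a good part of a working life. Both figures are estimates and carry a caution.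

None of these times is sharper than the barrier behind it, and a barrier at this level may be off by 3 to 5 kcal/mol, which at room temperature is a factor of about 160 to 4,600 in rate.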